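The two reactants are methanol, `C[OH:1]`, and the triazene `[H]/N=[N:9]\[N:7](C)C=O`. O1 carries a methyl group and the hydrogen H1. N9 is the middle nitrogen of a chain of three nitrogens: on one side it is doubly bonded to a nitrogen that bears a hydrogen, on the other it is singly bonded to N7. N7 carries a methyl group and a formyl group. The products are `[H]/N=[N:9]\[O:1]C` and `C[NH:7]C=O`. Comparing the drawings gives four changes. O1-N9 forms and N7-H1 forms. O1-H1 breaks and N9-N7 breaks. The four reacting atoms O1, H1, N7 and N9 make up a ring of four atoms at the transition state.

From the structures alone, the forecaster reasoned that N9 should be a poor site for attack and that neutral methanol should be a weak attacking partner. The forecaster argued that the formyl group would stabilise negative charge on N7 and would make N7 a reasonable leaving group. It reasoned that the same group should make N7 a weak base, so that H1 would be accepted only once N7 had gained charge by separating from N9. The forecaster therefore expected N9-N7 to be stretched beyond its single-bond length at the saddle point, with O1-N9 expected to be long and weakly formed, and N9-N7 expected to be the further along of the two. For the barrier, the forecaster thought that a small ring with no further molecule to relay the proton should be costly. It expected the good leaving group and the contact between the two partners to take something off that cost.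

Bond orders (Wiberg, IAO basis) and IAO charges are ours, at B3LYP-D3(BJ)/def2-SVP on the geometries of the RGD1 data set. The saddle point and the energies are that set's own: electronic energies at B3LYP-D3/TZVP in the gas phase, each side as the set optimised it, each molecule on its own. The set assigned the saddle point to this reaction with a trained classifier, and it reports no path followed from it at a DFT level.

The optimised saddle point has N7-H1 at 1.35 Å and O1-N9 at 2.13 Å and O1-H1 at 1.15 Å and N9-N7 at 2.33 Å at the transition state. Between the two heavy atoms that separate: the forecast of 2.05 Å for N9-N7 was 0.28 Å too short. For the new contact of oxygen and nitrogen, the forecast of 2.10 Å for O1-N9 was 0.03 Å too short, which counts as a hit. How far has each bond come? The bond orders say that N9-N7 has made 79% of its change in bond order, and O1-N9 has made 29% of its change in bond order. The forecast that N9-N7 would be further along than O1-N9 at the transition state holds: at the transition state, N9-N7 is further along than O1-N9; by the shares of their change, 79% for N9-N7 and 29% for O1-N9. The proton sits between its two partners: at the transition state, O1-H1 and N7-H1 are about equally far along. Over the whole ring, the four forming and breaking bonds have made 49% of their change in bond order on average at the transition state, and this is a central transition state.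

How high is the saddle point? The calculation finds a barrier above the separate reactants that comes to 38.8 kcal/mol. On that height, the blind forecast of 45.0 kcal/mol for the barrier was 6.2 kcal/mol too high. The two sides differ by a 2.1 kcal/mol reaction energy. The way back has a reverse barrier of 36.7 kcal/mol above the separate products.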